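`CCOC1=[CH:2][C@@H:6]2[N:8]=[N:1][C@@:5]1(C)[N:4]=[N:3]2>>CCOc1[c:5](C)[n:1][n:8][cH:6][cH:2]1.[N:3]#[N:4]`

`C[C@@:5]12C(C3CC3)=[CH:2][C@@H:6]([N:8]=[N:1]1)[N:3]=[N:4]2>>C[c:5]1c(C2CC2)[cH:2][cH:6][n:8][n:1]1.[N:3]#[N:4]`

Read from left to right, both reactions drawn here are of one class: each is a retro-Diels-Alder loss of dinitrogen from the bicyclic adduct of an azine and an alkyne.

The single change between the two structures is the group on the unlabelled carbon of the carbon-carbon double bond: an ethoxy group, attached through its oxygen, in the ethoxy member, and a cyclopropyl ring, attached through one of its carbons, in the cyclopropyl member. Each reactant is a bicyclic molecule whose two bridgehead carbons are joined by three bridges of two atoms each. The bridgeheads are C5, which carries a methyl group, and C6, which carries a hydrogen. Two bridges are nitrogen-nitrogen double bonds, N8-N1 and N4-N3; the third consists of C2 and the substituted carbon. In both reactions two bonds break, C5-N4 and N3-C6, and no bond forms as drawn. The substituted carbon stands next to C5, and C2 lies between it and C6. N4 and N3 end as dinitrogen, their drawn double bond becoming a triple bond. C5, N1, N8, C6, C2 and the substituted carbon remain as the ring of a pyridazine, the second product of each reaction, with the methyl group on C5 and the ethoxy or cyclopropyl group on the neighbouring ring carbon.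

The numbers compared are electronic energies in the gas phase; either member's barrier starts from the reactant at its lowest located minimum; the energies at both levels rest on the geometries optimised at B3LYP-D3(BJ)/def2-SVP; no lower barrier is named where the two lie within 1.0 kcal/mol.

The ethoxy member's barrier stands at 2.5 kcal/mol and the cyclopropyl member's at 1.0 kcal/mol at B3LYP/def2-SVP; the cyclopropyl member's is the lower by 1.5 kcal/mol.

At B3LYP-D3(BJ)/def2-SVP, the ethoxy member has a barrier of 2.0 kcal/mol and the cyclopropyl member one of 1.1 kcal/mol: 0.9 kcal/mol apart, and so too close to call.

The change from B3LYP/def2-SVP to B3LYP-D3(BJ)/def2-SVP moves the ethoxy member's barrier by -0.5 kcal/mol and the cyclopropyl member's by +0.1 kcal/mol; the gap, the cyclopropyl member's barrier less the ethoxy member's, goes from -1.5 kcal/mol to -0.9 kcal/mol: a move of 0.6 kcal/mol.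

Taking the counted pairs of the class together, 53 pairs of 42 reactions, the same change of level moves a barrier by 0.1 kcal/mol in the median and a pair's gap by 0.1 kcal/mol, sizes without sign; eight of ten gaps move by 0.1 kcal/mol or less; of the 13 pairs whose gap is called at B3LYP/def2-SVP, the order at B3LYP-D3(BJ)/def2-SVP is the same in 8, the reverse in none and too close to call in 5; this pair is among those counted.

With a further pair of the class in view, the gap at B3LYP-D3(BJ)/def2-SVP is usually found within 0.1 kcal/mol of the gap at B3LYP/def2-SVP; the barriers themselves move no further in this class: 0.1 kcal/mol in the median against 0.1 kcal/mol; none of these numbers says how accurate either level is.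

Here the gap moves by 0.6 kcal/mol, which is beyond the allowance of 0.1 kcal/mol; and the order that is called at B3LYP/def2-SVP cannot be called at B3LYP-D3(BJ)/def2-SVP.

How often such an estimate holds was counted on some computed cases of the class; for further cases it may hold less often.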